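In `CC(=O)O[C:7]([CH:6]=[CH2:9])=[CH2:2].C[N:3]=[O:4]>>CC(=O)O[C:7]1=[CH:6][CH2:9][N:3](C)[O:4][CH2:2]1`, two bonds have to be made, C9-N3 and C2-O4, and four bonds already present change their order. The step drawn here, read from left to right, is a hetero-Diels-Alder reaction of a diene with a heterodienophile.

The diene is a chain of four carbons, running C2, C7, C6, C9, with double bonds at C7-C2 and C9-C6, joined through the single bond C6-C7. Both ends of the chain are methylene carbons: C2 and C9 each carry two hydrogens. C6 carries one hydrogen. C7 carries none; its substituent is an acetate ester group, attached through the ester oxygen, and this is the one substituent on the chain. C9 is therefore the end next to the unsubstituted C6, and C2 is the end next to the ester-bearing C7. The heterodienophile is nitrosomethane: a methyl group on N3, with N3 doubly bonded to the terminal atom O4. The step as drawn pairs C9 with N3 and C2 with O4. C9-C6 drops to a single bond, and C7-C2 drops to a single bond as well. C6-C7 rises to a double bond. N3-O4 drops to a single bond. The product holds a new six-membered ring, closed by C9-N3 and C2-O4, in which the ring nitrogen and the ring oxygen are bonded to each other. N3 now bears three single bonds, to C9, to O4 and to its methyl group, and the ester group stands on C7 at the one double bond of the ring.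

Electronic energies in the gas phase, barriers from the separated molecules; both levels on geometries from B3LYP-D3(BJ)/def2-SVP. -6.4 kcal/mol: by so much this step's barrier moves from B3LYP/def2-SVP, 8.7 kcal/mol, to B3LYP-D3(BJ)/def2-SVP, 2.3 kcal/mol. Over 638 steps of the class, computed alike, that change has a median of -7.2 kcal/mol; its middle eight tenths run from -8.9 kcal/mol to -6.0 kcal/mol: this step lies inside that span. The barrier at B3LYP/def2-SVP with the class's median added came within 1.7 kcal/mol of the barrier at B3LYP-D3(BJ)/def2-SVP in eight of ten or more of these steps: allow for as much on a next step of the class. On this step itself 8.7 kcal/mol with the median added gives 1.5 kcal/mol, 0.8 kcal/mol from the 2.3 kcal/mol at B3LYP-D3(BJ)/def2-SVP: within that allowance. This step's barrier is better taken from ωB97M-V/def2-TZVP, which on the same geometries gives 11.4 kcal/mol.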